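`C[C:6](C)=[S+:8][O-:4].FC(F)(F)[C:2]1=[CH:9]CCC1`

C6 carries two methyl groups and a double bond to S8, and S8 in turn carries O4, with a formal plus on sulfur and a formal minus on oxygen. In the other partner C2 carries the trifluoromethyl group and a double bond to C9, which carries one hydrogen, and both atoms belong to a five-membered ring. The step as drawn is `C[C:6](C)=[S+:8][O-:4].FC(F)(F)[C:2]1=[CH:9]CCC1>>C[C:6]1(C)[S:8][O:4][C@:2]2(C(F)(F)F)CCC[C@H:9]12`.

The step drawn here, read from left to right, is a 1,3-dipolar cycloaddition of a sulfine (a thiocarbonyl oxide) to an alkene. The ring that holds the reacting double bond sits under the dipole's middle atom, and the group on that ring's reacting carbon points away from that atom.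

Which bonds change? Two bonds form, C6-C9 and O4-C2. C6-S8 drops to a single bond, and C9-C2 drops to a single bond as well. The product holds a new five-membered ring with sulfur and oxygen side by side, fused to the old ring.

What should the step release? The forecaster reasoned that the main gain would come from quenching the formal charges on sulfur and oxygen. It thought that turning two pi bonds into two sigma bonds would add to that gain. It expected the sulfur-oxygen single bond in the new ring and a quaternary carbon beside the dimethyl carbon to hold the release back, but it was mistaken about that neighbour, C9, which carries a hydrogen and is not quaternary. It concluded that the step would still run downhill.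

And how high should the climb be? The forecaster thought that the dipole would be weak. It judged that the frontier orbital match would be only fair. It expected the approach of the carbon with two methyl groups onto a ring carbon to be hindered.

Now to the energies. What follows is electronic energy at ωB97M-V/def2-TZVP on geometries from B3LYP-D3(BJ)/def2-SVP in the gas phase wherever nothing else is named, with each barrier counted from the separated molecules. The climb to the saddle point is a barrier in electronic energy above the separated molecules at ωB97M-V/def2-TZVP//B3LYP-D3(BJ)/def2-SVP in the gas phase that comes to 23.1 kcal/mol. The blind forecast of 24.0 kcal/mol for the barrier in electronic energy above the separated molecules at ωB97M-V/def2-TZVP//B3LYP-D3(BJ)/def2-SVP in the gas phase lies 0.9 kcal/mol over the calculated value and counts as a hit.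

From where is that climb counted? The two partners also form a complex, and from that minimum the calculation has a barrier in electronic energy above the complex of the two partners at ωB97M-V/def2-TZVP//B3LYP-D3(BJ)/def2-SVP in the gas phase that comes to 29.2 kcal/mol. Counted from the complex of the two partners the barrier in electronic energy at B3LYP-D3(BJ)/def2-SVP in the gas phase is 10.1 kcal/mol higher than counted from the separated molecules. Keep basis-set superposition in mind: with a double-zeta basis, partners that sit close use each other's basis functions, so the complex and the saddle point both come out a few kcal/mol too low relative to the separated molecules.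

What do other levels make of the same structures? The barrier in electronic energy above the separated molecules in the gas phase, always with the saddle point and the minima on both sides as optimised at B3LYP-D3(BJ)/def2-SVP, comes to 10.9 kcal/mol at B3LYP-D3(BJ)/def2-SVP, 11.6 kcal/mol at B3LYP-D3(BJ)/6-31G(d), 13.9 kcal/mol at M06-2X/6-31G(d), 21.4 kcal/mol at PBE0-D3(BJ)/def2-TZVP and 23.1 kcal/mol at ωB97M-V/def2-TZVP. Three of these moves can be read singly. Going from B3LYP-D3(BJ)/def2-SVP to B3LYP-D3(BJ)/6-31G(d)//B3LYP-D3(BJ)/def2-SVP, in electronic energy in the gas phase, moves the barrier, counted from the separated molecules, by 0.7 kcal/mol, which counts as about the same. Next, going from B3LYP-D3(BJ)/def2-SVP to M06-2X/6-31G(d)//B3LYP-D3(BJ)/def2-SVP, in electronic energy in the gas phase, raises the barrier, counted from the separated molecules, by 3.0 kcal/mol. Finally, going from B3LYP-D3(BJ)/def2-SVP to PBE0-D3(BJ)/def2-TZVP//B3LYP-D3(BJ)/def2-SVP, in electronic energy in the gas phase, raises the barrier, counted from the separated molecules, by 10.5 kcal/mol.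

Where does the step lead? The path closes with a reaction energy of -26.6 kcal/mol in electronic energy between the minima at the two ends of the path at ωB97M-V/def2-TZVP//B3LYP-D3(BJ)/def2-SVP in the gas phase. The same two minima carry a reaction energy of -30.0 kcal/mol in electronic energy between the minima at the two ends of the path at B3LYP-D3(BJ)/def2-SVP in the gas phase. The whole step has a reaction energy of -33.9 kcal/mol in electronic energy between the separate, relaxed molecules of the two sides at ωB97M-V/def2-TZVP//B3LYP-D3(BJ)/def2-SVP in the gas phase. The blind forecast of -28.0 kcal/mol for the reaction energy in electronic energy between the separate, relaxed molecules of the two sides at ωB97M-V/def2-TZVP//B3LYP-D3(BJ)/def2-SVP in the gas phase lies 5.9 kcal/mol over the calculated value.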